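`CC(=O)[C:3]#[N+:5][S-:9].c1coc([C:2]#[N:8])n1`

An acetyl group sits on C3, the carbon end of the nitrile sulfide, and the formal charges of that molecule lie on N5, which is positive, and on S9, which is negative. On the other partner an oxazole ring sits on C2, the carbon of the cyano group, and N8 is the nitrogen end of that group.

`CC(=O)[C:3]#[N+:5][S-:9].c1coc([C:2]#[N:8])n1>>CC(=O)[c:3]1[n:5][s:9][c:2](-c2ncco2)[n:8]1`

The step drawn here, read from left to right, is a 1,3-dipolar cycloaddition of a nitrile sulfide to a cyano group.

The left side holds two molecules. One is the nitrile sulfide, a three-atom chain running from C3 through N5 to S9, with a triple bond between C3 and N5. The other is the oxazole ring with its cyano group, in which C2 and N8 share a triple bond. The right side holds one molecule: a new five-membered ring made of C3, N5, S9, C2 and N8, with the acetyl group and the oxazole ring as its two substituents. Two bonds are new on the product side. C3-N8 forms, joining the acetyl-bearing carbon to the cyano nitrogen, and S9-C2 forms, joining the sulfur to the cyano carbon. The atom pairs C3 and N5, and N8 and C2, joined by triple bonds on the left side, are joined by ring bonds in the product. The product as drawn has no formal charge on N5 or S9.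

The class is one in which two molecules become one; the two reaction energies told here are taken between the separate, relaxed molecules of the two sides, as the product side's energy less the reactant side's; the level is B3LYP-D3(BJ)/def2-SVP in the gas phase, for geometries and harmonic frequencies too. For this step the calculation gives a reaction energy of -58.2 kcal/mol in electronic energy and of -54.6 kcal/mol with zero-point energy: its correction is +3.6 kcal/mol. The correction is a change in zero-point energy, the energy that every vibration keeps even at absolute zero: two molecules end as one, so free motion has turned into further vibrations, and the product side holds more zero-point energy. Over all 22,029 computed steps in which two molecules become one, whatever their class, none larger than 28 non-hydrogen atoms, the correction has a median of +4.5 kcal/mol, and four in five lie between +3.4 kcal/mol and +5.6 kcal/mol; for a step whose class is not counted, that gives: electronic reaction energy plus 4.5 kcal/mol, margin 1.1 kcal/mol. That count is mostly of cycloadditions, though, and a whole class of any kind can lie outside its margin. Narrowed to this class (61 counted steps) the median correction is +3.7 kcal/mol and four in five fall between +3.4 kcal/mol and +4.9 kcal/mol; this step's own correction lies inside that range. On a further step of the class the estimate of the reaction energy with zero-point energy is its electronic reaction energy plus 3.7 kcal/mol, give or take 1.2 kcal/mol (how far that range reaches from its median); both margins are on the correction between the two kinds of energy, neither on the level's own error. On this step, by the count of molecules alone, -58.2 kcal/mol plus 4.5 kcal/mol gives -53.7 kcal/mol, 0.9 kcal/mol from the computed -54.6 kcal/mol: inside the count's margin of 1.1 kcal/mol. The class's rule yields -58.2 kcal/mol plus 3.7 kcal/mol, that is -54.5 kcal/mol, and leaves 0.1 kcal/mol to the computed -54.6 kcal/mol: inside the class's margin of 1.2 kcal/mol; here the class's rule comes nearer.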